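`C[N+:5]([C-:3](c1ccccc1)[CH:9]=[CH2:1])=[CH2:6]>>C[N:5]1[C:3](c2ccccc2)=[CH:9][CH2:1][CH2:6]1`

`C[N+:5]([C-:3](c1ccccc1F)[CH:9]=[CH2:1])=[CH2:6]>>C[N:5]1[C:3](c2ccccc2F)=[CH:9][CH2:1][CH2:6]1`

Read from left to right, both reactions drawn here are of one class: each is a 1,5-electrocyclisation of a C-vinyl azomethine ylide.

One swap separates the two drawings: the 2-fluorophenyl member carries a fluorine on the ring carbon next to the one bonded to C3, and the phenyl member has a hydrogen there. That fluorine sits three bonds from C3, off the chain of reacting atoms, and the aryl group itself hangs on C3. The rest is the same in both. Each reactant is an open chain of five atoms: C6, N5, C3, C9, C1. N5 bears a methyl group and the formal plus charge, and it is double-bonded to the methylene end C6. C3 bears the formal minus charge and the aryl group. C9 and C1 make up the vinyl group, with C1 as its methylene end. The two chain ends meet: C6-C1 forms, the one new bond, and nothing breaks. Around it the drawing reshuffles: N5-C6 drops to a single bond, C9-C1 drops to a single bond, and C3-C9 rises to a double bond. Neither C6 nor C1 carries the aryl group. Each product is a neutral ring of five atoms, with the methyl group on N5, the aryl group on C3, and C3-C9 as the ring's double bond.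

The numbers compared are electronic energies in the gas phase; two barriers that lie 1.0 kcal/mol or less apart count as too close to call; the two barriers have the same kind of zero: the reactant at its lowest located minimum; each structure is the one optimised at B3LYP-D3(BJ)/def2-SVP, whatever the level of its energy.

The barriers at B3LYP-D3(BJ)/def2-SVP are 10.5 kcal/mol for the phenyl member and 12.0 kcal/mol for the 2-fluorophenyl member, a gap of 1.5 kcal/mol with the phenyl member as the lower.

At ωB97M-V/def2-TZVP one finds a barrier of 8.8 kcal/mol for the phenyl member and of 10.6 kcal/mol for the 2-fluorophenyl member: the phenyl member has the lower barrier, by 1.8 kcal/mol.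

Between B3LYP-D3(BJ)/def2-SVP and ωB97M-V/def2-TZVP the two barriers move by -1.7 kcal/mol (the phenyl member) and -1.4 kcal/mol (the 2-fluorophenyl member); the gap, the 2-fluorophenyl member's barrier less the phenyl member's, goes from +1.5 kcal/mol to +1.8 kcal/mol: a move of 0.3 kcal/mol.

With 123 pairs of 79 reactions of this class counted, the same change of level moves a barrier by 0.8 kcal/mol in the median and a pair's gap by 0.3 kcal/mol, sizes without sign; eight of ten gaps move by 1.1 kcal/mol or less; of the 61 pairs whose gap is called at B3LYP-D3(BJ)/def2-SVP, the order at ωB97M-V/def2-TZVP is the same in 50, the reverse in none and too close to call in 11; this pair is one of those counted.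

When a further pair of the class is taken up, the gap at ωB97M-V/def2-TZVP is usually found within 1.1 kcal/mol of the gap at B3LYP-D3(BJ)/def2-SVP; a single barrier is another matter: its median move, 0.8 kcal/mol, is at least twice the gap's, 0.3 kcal/mol; how true either level is lies outside these numbers.

With 0.3 kcal/mol, the move of this pair's gap lies within the allowance of 1.1 kcal/mol; the pair's order holds: the phenyl member has the lower barrier at B3LYP-D3(BJ)/def2-SVP and at ωB97M-V/def2-TZVP.

How often such an estimate holds was counted on some computed cases of the class; for further cases it may hold less often.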